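A: The forecaster could see the two drawn structures, `CC(=O)/[C:1](C)=[C:8](\[CH3:2])[NH2:5]` and `CC(=O)C(C)(C)[C-]=[NH2+]`, and the list of bonds that change. It could see no energy and no geometry of the saddle point.

B: What do the drawings alone say?

A: A methyl group moves from one carbon to its neighbour. C2-C8 breaks and C2-C1 forms. C8 keeps the amino nitrogen N5 and ends with a formal negative charge, while N5 carries the formal positive one. C1 bears the acetyl group and ends with four carbon neighbours. The reacting atoms C1, C2 and C8 make a ring of three atoms at the transition state.

B: How did the forecaster reason from there to a barrier?

A: The forecaster reasoned that the product would really be a carbene fed by the nitrogen lone pair. It reasoned that giving up the conjugated starting material for such a species should cost a great deal of energy. The forecaster expected the barrier to be that cost plus the price of the bridged migration of a methyl group.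

B: And the look of the saddle point?

A: The forecaster argued that so costly a step should have a late transition state. It expected the new bond from C2 to be already fairly short and the old one to be the longer of the two.

B: Then the geometry. Where does the methyl carbon sit?

A: The calculation gives lengths of 1.99 Å for C2-C1 and 1.89 Å for C2-C8 at the transition state. For reference, it starts from C2-C8 at 1.51 Å at the reactant end of the path and it ends with C2-C1 at 1.56 Å at the product end of the path.

B: How far have the two bonds changed in terms of bond order?

A: A word on definitions: charges are IAO charges and bond orders are Wiberg bond orders in the IAO basis, at B3LYP-D3(BJ)/def2-SVP. By the calculation, C2-C1 stands at 47% of its change in bond order at the transition state, and C2-C8 stands at 51% of its change in bond order. The flanking bonds appear as C8-N5 with a bond order of 1.33 and C1-C8 with a bond order of 1.33.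

B: Does the charge on the carbene carbon move?

A: The calculation finds C8 with a charge of 0.16 e at the reactant end of the path and then C8 with a charge of -0.14 e at the transition state.

B: What does the path itself look like?

A: According to the calculation, the path has a single stage, and the saddle point has a single imaginary frequency of 639i cm-1.

B: Now the energies. By what convention?

A: Throughout, energies are given in electronic energy at ωB97M-V/def2-TZVP//B3LYP-D3(BJ)/def2-SVP in the gas phase, unless something else is named, and a barrier is counted from the minimum at the reactant end of the path. The calculation gives a barrier of 74.9 kcal/mol in electronic energy above the minimum at the reactant end of the path at ωB97M-V/def2-TZVP//B3LYP-D3(BJ)/def2-SVP in the gas phase. Across the step it gives a reaction energy of 36.1 kcal/mol in electronic energy between the minima at the two ends of the path at ωB97M-V/def2-TZVP//B3LYP-D3(BJ)/def2-SVP in the gas phase.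

B: Do other functionals move the number?

A: In the calculation, the same saddle point gives a barrier in electronic energy above the minimum at the reactant end of the path in the gas phase of 78.1 kcal/mol at B3LYP-D3(BJ)/def2-SVP, 76.1 kcal/mol at M06-2X/def2-TZVP and 74.9 kcal/mol at ωB97M-V/def2-TZVP.

B: Then the guesses, one by one. The barrier?

A: On the barrier: the blind forecast of 72.0 kcal/mol for the barrier in electronic energy above the minimum at the reactant end of the path at ωB97M-V/def2-TZVP//B3LYP-D3(BJ)/def2-SVP in the gas phase came out 2.9 kcal/mol too low.

B: The character of the saddle point?

A: On its position: the blind forecast that the transition state would be late does not hold: the transition state is central.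

B: The forming bond?

A: On that length: the blind forecast of 1.90 Å for C2-C1 at the transition state came out 0.09 Å too short, which counts as a hit.

B: And the breaking bond?

A: On that length: the forecast of 2.05 Å for C2-C8 came out 0.16 Å too long.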